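`N#Cc1cccc([N:9]=[N+:4]=[N-:1])c1.C[C:2]1=[C:6](C)C(=O)OC1=O`

Student: How can one saddle point have several barriers, and which number is the barrier for this step?

Tutor: Start with the ring in which the bonds change: at the transition state, the reacting atoms N9, N4, N1, C6 and C2 form a ring of five. Here is the step that passes through it: `N#Cc1cccc([N:9]=[N+:4]=[N-:1])c1.C[C:2]1=[C:6](C)C(=O)OC1=O>>C[C@@:2]12C(=O)OC(=O)[C@:6]1(C)[N:1]=[N:4][N:9]2c1cccc(C#N)c1`. Read the left side atom by atom. N9 carries the aromatic ring with the cyano group, N1 is the free end of the nitrogen chain, and N4 stands between them. C2 and C6 are the two alkene carbons, and each carries a methyl group and a carbonyl carbon. Two bonds form, N9-C2 and N1-C6. C2-C6 drops to a single bond, and so does N9-N4.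

The step drawn here, read from left to right, is a 1,3-dipolar cycloaddition of an azide to an alkene.

Now to your question. A barrier is a difference between two energies, and each of those energies depends on how it is computed. How high is the climb for this step? Does that number stay put when the level of theory changes? What happens once a continuum surrounds the molecules?

We need a convention before any number: what follows is electronic energy at ωB97M-V/def2-TZVP on geometries from B3LYP-D3(BJ)/def2-SVP in the gas phase, with each barrier counted from the separated molecules, wherever nothing else is named. On that footing, the step has a barrier that comes to 20.0 kcal/mol in electronic energy above the separated molecules at ωB97M-V/def2-TZVP//B3LYP-D3(BJ)/def2-SVP in the gas phase.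

Now keep the structures and change only the method that prices them. On the geometries optimised at B3LYP-D3(BJ)/def2-SVP, the saddle point's and those of the minima on both sides, the barrier in electronic energy above the separated molecules in the gas phase comes to 14.2 kcal/mol at B3LYP-D3(BJ)/def2-SVP, 24.1 kcal/mol at B3LYP/6-31G(d), 19.2 kcal/mol at B3LYP-D3(BJ)/def2-TZVP, 14.1 kcal/mol at PBE0-D3(BJ)/def2-SVP and 20.0 kcal/mol at ωB97M-V/def2-TZVP.

Each alternative can also be read against the level that supplied the geometries. Take the pairs one at a time: going from B3LYP-D3(BJ)/def2-SVP to B3LYP/6-31G(d)//B3LYP-D3(BJ)/def2-SVP, in electronic energy in the gas phase, raises the barrier, counted from the separated molecules, by 9.9 kcal/mol. The next pair starts from the same reference: going from B3LYP-D3(BJ)/def2-SVP to B3LYP-D3(BJ)/def2-TZVP//B3LYP-D3(BJ)/def2-SVP, in electronic energy in the gas phase, raises the barrier, counted from the separated molecules, by 5.0 kcal/mol. The third pair completes the comparison: going from B3LYP-D3(BJ)/def2-SVP to PBE0-D3(BJ)/def2-SVP//B3LYP-D3(BJ)/def2-SVP, in electronic energy in the gas phase, moves the barrier, counted from the separated molecules, by 0.1 kcal/mol: the two values count as about the same.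

Last comes the surrounding continuum. At B3LYP-D3(BJ)/def2-SVP, in electronic energy, a conductor-like polarizable continuum model of acetonitrile in place of the gas phase moves the barrier, counted from the separated molecules, by 0.8 kcal/mol: the two values count as about the same. A second model of that medium comes next: at B3LYP-D3(BJ)/def2-SVP, in electronic energy, the SMD (solvation model based on density) continuum model of acetonitrile in place of the gas phase moves the barrier, counted from the separated molecules, by 0.2 kcal/mol: the two values count as about the same. Then we turn to another medium: at B3LYP-D3(BJ)/def2-SVP, in electronic energy, a conductor-like polarizable continuum model of toluene in place of the gas phase moves the barrier, counted from the separated molecules, by 0.5 kcal/mol: the two values count as about the same. Its second model completes the set: at B3LYP-D3(BJ)/def2-SVP, in electronic energy, the SMD (solvation model based on density) continuum model of toluene in place of the gas phase moves the barrier, counted from the separated molecules, by 0.1 kcal/mol: the two values count as about the same.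

Where does the step lead? It ends at the closed ring of N9, N4, N1, C6 and C2.

The step has a reaction energy that comes to -4.9 kcal/mol in electronic energy between the minima at the two ends of the path at B3LYP-D3(BJ)/def2-SVP in the gas phase.

It also has a reaction energy that comes to -11.7 kcal/mol in electronic energy between the minima at the two ends of the path at ωB97M-V/def2-TZVP//B3LYP-D3(BJ)/def2-SVP in the gas phase.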